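Begin at the reactant end of the path, before any bond has started to change, with the step as drawn: `c1coc([C:4](/[CH:6]=[CH:2]/CCC[CH:3]=[CH2:5])=[CH2:7])c1>>c1coc([C:4]2=[CH:6][C@@H:2]3CCC[C@@H:3]3[CH2:5][CH2:7]2)c1`. As drawn, from left to right, this step is an intramolecular Diels-Alder reaction.

The reactant is a single open-chain molecule that carries one ring, a furan. Its chain contains three carbon-carbon double bonds. Two of them are conjugated: the terminal methylene carbon C7 is double-bonded to C4, C4 is joined by a single bond to C6, and C6 is double-bonded to C2. These four carbons, C7, C4, C6 and C2, make up the diene. The third double bond lies at the other end of the chain, between C3 and the terminal methylene carbon C5, and this pair is the dienophile. Three methylene groups link C2 to C3. Diene and dienophile therefore belong to one molecule, tied by a tether of three carbons.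

Now the bonds. C2-C3 forms, and C7-C5 forms: these are the two new carbon-carbon bonds. No bond breaks. C4-C7 drops to a single bond, C2-C6 drops to a single bond, and C3-C5 drops to a single bond. C6-C4 rises to a double bond.

The substitution at the reacting atoms is read from the same drawing. C4, an inner carbon of the diene, carries the furan ring, attached through the ring carbon next to the oxygen. C6, the other inner carbon, carries a hydrogen. C7 and C5 are plain methylene ends with two hydrogens each. C2 and C3 each carry one hydrogen and one end of the tether. The furan ring is the one substituent here besides the tether, and it stands unchanged on both sides of the arrow.

In the product, the carbons C4, C6, C2, C3, C5 and C7 form a six-membered ring whose one double bond joins C4 and C6. The tether and the C2-C3 bond close a five-membered ring, which shares that bond with the six-membered ring. The product is thus a fused bicycle with the furan ring on C4, and C2 and C3 are its two stereocentres.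

At B3LYP-D3(BJ)/def2-SVP in the gas phase: electronic energies, counted from the minimum at the reactant end of the path; a bond's progress is the share made of its change in Wiberg bond order between the path's two ends. The barrier comes to 18.3 kcal/mol, the reaction energy to -38.4 kcal/mol. The saddle point in numbers: C2-C3 2.40 Å (bond order 0.27) and C7-C5 2.13 Å (bond order 0.44). 35%: so far, on the mean, the two forming bonds have come at the saddle point; over 166 steps of the class, computed alike, the median is 35%, and the middle eight tenths run from 33% to 38%: this step lies inside that span. Halved at the median of their reaction energies, -36.3 kcal/mol, these steps show a median of 34% at the saddle points of the more downhill half and of 37% in the other half: in this class the bonds have come less far at the saddle points of the more downhill steps; this step is of the more downhill half. The 87 classes computed alike, cut in three by their median reaction energies: in the most downhill third (-107.9 kcal/mol to -31.5 kcal/mol) the classes' saddle points lie at a median of 27%, in the middle third at 39%, in the third at the uphill end (-9.5 kcal/mol to +39.7 kcal/mol) at 51%; this step's class, at -36.3 kcal/mol, is of the first third; for related steps textbooks know this direction, the more downhill the earlier the saddle point, as the Hammond postulate. In this step's class the bonds have come within 3 points of the class's median in eight of ten or more of the steps: so much to allow for on a next step of the class; less far the more downhill that next step is.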